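The reaction is drawn as `C[CH:2]=[O:5].C/[CH:7]=[CH:6]\N>>C[C@@H:2]1[O:5][C@@H:6](N)[C@H:7]1C`, with a methyl group and a hydrogen on each of C2 and C7, and an amino group and a hydrogen on C6. Sorted by what happens to the bonds, this step stands with steps that start from two molecules, from a public data set, recomputed at one level, in which likewise a carbon-carbon bond forms, a carbon-oxygen bond forms, a carbon-carbon double bond becomes a single bond and a carbon-oxygen double bond becomes a single bond. The sorting looks at the changing bonds and at which of them share an atom, at nothing beyond in the molecules; the members hold up to 10 non-hydrogen atoms. One molecule, `C[CH:2]=[O:5]`, is acetaldehyde, in which the carbonyl carbon C2 is double-bonded to O5 and O5 bears no further atom. The other, `C/[CH:7]=[CH:6]\N`, is an enamine with its double bond between C6 and C7, drawn with the methyl and amino groups cis to each other. Two bonds form: C2-C7 joins the carbonyl carbon to the methyl-bearing alkene carbon, and O5-C6 joins the carbonyl oxygen to the amino-bearing alkene carbon. C2-O5 drops to a single bond, and C6-C7 drops to a single bond. At the saddle point the reacting atoms form a ring of four atoms. The product, `C[C@H:7]1[C@H:2](C)[O:5][C@H:6]1N`, is an oxetane, and its new four-membered ring runs through C2, O5, C6 and C7 in that order. In this ring C6 bears the amino group and is bonded to O5, C2 bears a methyl group and is bonded to O5, and C7, bonded to both C2 and C6, bears the other methyl group. C2, C6 and C7 are stereocentres in the drawn product. B3LYP-D3(BJ)/def2-SVP for energies, geometries and harmonic frequencies alike, ideal gases at 298.15 K and 1 atm each; in this class two molecules meet at the saddle point, and barriers count from the separated molecules. From electronic to Gibbs free energy a barrier adds three changes: zero-point energy, thermal enthalpy, and entropy times minus the temperature. This step's barrier goes from 32.4 kcal/mol in electronic energy to 46.8 kcal/mol in free energy: by +14.4 kcal/mol. Two molecules become one unit at the saddle point, so free motion turns into vibration: the entropy term alone comes to +13.7 kcal/mol. The class is counted over 181 steps: their median correction is +13.7 kcal/mol, and four in five of them fall between +12.1 kcal/mol and +15.3 kcal/mol; the step told here lies inside that range. An estimate for a further step of the class: its electronic barrier and 13.7 kcal/mol on top, give or take 1.6 kcal/mol; at least four counted steps in five bear that out. Checked on this step itself: 46.1 kcal/mol from the rule, 46.8 kcal/mol from the calculation, a distance of 0.7 kcal/mol, inside the margin.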